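`C[C:6](C)=[S+:9][O-:3].c1cncc([C:1]#[CH:4])c1`

What correction lies between this reaction's barrier in two kinds of energy, and what margin belongs on a further reaction of its class?

The ring of atoms in which the bonds change has five members at the saddle point, C6, S9, O3, C4 and C1, in the reaction `C[C:6](C)=[S+:9][O-:3].c1cncc([C:1]#[CH:4])c1>>C[C:6]1(C)[S:9][O:3][CH:4]=[C:1]1c1cccnc1`. The step drawn here, read from left to right, is a 1,3-dipolar cycloaddition of a sulfine (a thiocarbonyl oxide) to an alkyne.

The sulfine is built on the three-atom chain C6, S9, O3. C6 carries two methyl groups and no hydrogen, and it is drawn with a double bond to S9. S9 bears a formal positive charge. O3, its only other neighbour, bears a formal negative charge. The alkyne offers two reacting carbons. C4 is the terminal one and carries a single hydrogen. C1 is the inner one and carries a pyridine ring, attached through the ring carbon that is separated from the ring nitrogen by one further ring carbon. The ring nitrogen and both methyl groups stand outside the reacting atoms.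

Two bonds form, and they join the ends of the chain to the two alkyne carbons. C6-C1 forms between the carbon bearing the methyl groups and the carbon bearing the pyridine ring. O3-C4 forms between the oxygen and the carbon bearing the hydrogen. C6-S9 drops to a single bond, and C1-C4 drops from a triple to a double bond. The product is drawn with a new ring that holds sulfur and oxygen side by side and carries no formal charges. In it, C6 is a saturated carbon with its two methyl groups, C4 bears O3 and the hydrogen, and C1 bears the pyridine ring.

Counted from the separated molecules; in this class two molecules meet at the saddle point; all at B3LYP-D3(BJ)/def2-SVP, geometries and harmonic frequencies too, as ideal gases at 298.15 K and 1 atm each. A Gibbs free energy of activation adds to the electronic barrier the changes in zero-point energy, thermal enthalpy and, times minus the temperature, entropy. This reaction's barrier: 12.2 kcal/mol in electronic energy, 26.3 kcal/mol in free energy; the correction is +14.1 kcal/mol. The entropy term alone comes to +13.7 kcal/mol: at the saddle point two molecules move as one unit, and free motion has turned into vibration. 615 reactions of the class are counted: their median correction is +13.8 kcal/mol, and four of five run from +12.6 kcal/mol to +15.3 kcal/mol; here it lies inside that range. For a further reaction of the class: its electronic barrier plus 13.8 kcal/mol, margin 1.5 kcal/mol: enough in at least four of five counted reactions. This reaction's own sum, 26.0 kcal/mol, misses the computed 26.3 kcal/mol by 0.3 kcal/mol: inside the margin. The def2-SVP basis is too small for the bonds of oxidised sulfur. This step's electronic barrier is better taken from ωB97M-V/def2-TZVP, which on the same geometries gives 23.7 kcal/mol.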